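`O=[S:3]1(=O)[CH2:8][C:7](c2ccccc2)=[C:9](C(F)(F)F)[CH2:6]1`

One group is changed and nothing else: C9 carries a trifluoromethyl group in `O=[S:3]1(=O)[CH2:8][C:7](c2ccccc2)=[C:9](C(F)(F)F)[CH2:6]1` and an oxazol-2-yl group in `O=[S:3]1(=O)[CH2:8][C:7](c2ccccc2)=[C:9](c2ncco2)[CH2:6]1`. Each molecule is a five-membered ring with one sulfur atom in it, two oxygens on that sulfur and a phenyl group on a ring carbon. That phenyl group stands on C7 in both. Written out for the trifluoromethyl member, the reaction is `O=[S:3]1(=O)[CH2:8][C:7](c2ccccc2)=[C:9](C(F)(F)F)[CH2:6]1>>O=[S:3]=O.FC(F)(F)[C:9]([C:7](c1ccccc1)=[CH2:8])=[CH2:6]`.

Both rings lose sulfur dioxide: C8-S3 and C6-S3 break. C8-C7 rises to a double bond, C9-C6 rises to a double bond, and C7-C9 drops to a single bond. The varied group sits on a reacting atom: C9 keeps all its neighbours, yet two of the bonds that change end there. C6 is bonded to C9, and C8 is bonded to C7.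

What has to be known before anything is claimed? Does the swap touch the barrier at all? Does it touch both carbon-sulfur bonds, or one of them? Does the charge on the carbons differ between the two members?

An energy needs its terms stated: barriers are counted from the reactant at its lowest located minimum; unless something else is named they are given in electronic energy, in the gas phase, at ωB97M-V/def2-TZVP//B3LYP-D3(BJ)/def2-SVP. How high is the barrier in each member? Going from the oxazol-2-yl member to the trifluoromethyl member lowers the barrier in electronic energy above the reactant at its lowest located minimum at ωB97M-V/def2-TZVP//B3LYP-D3(BJ)/def2-SVP in the gas phase by 1.8 kcal/mol, from 36.4 kcal/mol to 34.6 kcal/mol. One energy method is thin evidence, and the geometries came from a second one. How do the two barriers stand there? The barrier in electronic energy above the reactant at its lowest located minimum at B3LYP-D3(BJ)/def2-SVP in the gas phase for the oxazol-2-yl member, 21.0 kcal/mol, and that for the trifluoromethyl member, 20.4 kcal/mol, are about the same.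

A look inside the transition state needs two terms fixed: by bond order is meant the Wiberg bond order in the IAO basis, by charge the IAO charge, at B3LYP-D3(BJ)/def2-SVP. Start with the carbon bonded to C9: how long is C6-S3 in each member? C6-S3 at the transition state of the trifluoromethyl member, 2.45 Å, is longer than that bond at the transition state of the oxazol-2-yl member, 2.15 Å. And what of C8-S3, on the other side of the ring? C8-S3 at the transition state of the oxazol-2-yl member, 2.51 Å, is longer than that bond at the transition state of the trifluoromethyl member, 2.18 Å.

Now each member on its own. Which of its two bonds has come further in the oxazol-2-yl member? C8-S3 at the transition state of the oxazol-2-yl member, 2.51 Å, is longer than C6-S3, 2.15 Å, and at the transition state of the oxazol-2-yl member, C6-S3 is less advanced than C8-S3. How do the two bonds measure inside the trifluoromethyl member? C6-S3 at the transition state of the trifluoromethyl member, 2.45 Å, is longer than C8-S3, 2.18 Å. Where along the path do these saddle points stand? The transition state is central in both members.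

Where does each reaction end, once sulfur dioxide and the diene stand apart? The reaction energy in electronic energy between the separate, relaxed molecules of the two sides at ωB97M-V/def2-TZVP//B3LYP-D3(BJ)/def2-SVP in the gas phase for the trifluoromethyl member, 16.7 kcal/mol, is lower than that for the oxazol-2-yl member, 18.8 kcal/mol.

Lengths leave the charges open. What sits on C6? The charge on C6 at the transition state of the oxazol-2-yl member, -0.34 e, is more negative than that at the transition state of the trifluoromethyl member, -0.29 e. And on C8? The charge on C8 at the transition state of the oxazol-2-yl member, -0.29 e, is more positive than that at the transition state of the trifluoromethyl member, -0.35 e. Does S3 differ between the two members? The charge on S3 at the transition state of the oxazol-2-yl member, 1.51 e, and that at the transition state of the trifluoromethyl member, 1.52 e, are about the same.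

Does the charge on C8 at the transition state go along with the barrier in this pair?

In this pair the lower barrier in electronic energy above the reactant at its lowest located minimum at ωB97M-V/def2-TZVP//B3LYP-D3(BJ)/def2-SVP in the gas phase goes with the more negative charge on C8 at the transition state.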